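`CCC[C:6]1=[C:3](OC)[CH2:9][N:1]=[N:7][CH2:5]1`

The reacting ring carries two groups, and both sit on the carbons of its one carbon-carbon double bond: a methoxy group on C3 and a propyl chain on C6. Next to these carbons stand two methylene units, C9 beside C3 and C5 beside C6. Each methylene is bonded to one atom of the nitrogen pair, C9 to N1 and C5 to N7. The step as drawn is `CCC[C:6]1=[C:3](OC)[CH2:9][N:1]=[N:7][CH2:5]1>>CCC[C:6]([C:3](OC)=[CH2:9])=[CH2:5].[N:1]#[N:7]`.

The drawn reactant is a six-membered ring with its two nitrogens side by side. Which bonds must change can be read from the two sides of the arrow. C9-N1 and C5-N7 break, so the ring opens at both methylene units and the nitrogen pair leaves as dinitrogen. C3-C6 drops to a single bond, while C9-C3 and C6-C5 each rise to a double bond. N7-N1 goes from the double bond of the ring to the triple bond of dinitrogen. The methoxy group and the propyl chain stay on C3 and C6 on both sides of the arrow, so neither group is among the bonds that change.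

The step drawn here, read from left to right, is a retro-Diels-Alder loss of dinitrogen from a 3,6-dihydropyridazine to a diene.

What could the structures alone tell about the path? The forecaster reasoned that the two breaking bonds would be inequivalent. It argued that the methoxy group on C3 could feed electron density into the forming double bond between C3 and C9, and that loosening C9-N1 should therefore be the cheaper lead. It expected C9-N1 to lengthen ahead of C5-N7. The forecaster expected both bonds to break through a single transition state with no intermediate on the way. The forecaster reasoned that the large energy release on losing dinitrogen should place the transition state early, close to the reactant. The forecaster also thought that such rings should shed dinitrogen easily, and it argued that the electron-rich double bond bearing the methoxy group should lower the barrier a little further.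

Three questions come out of this: where the transition state lies, what barrier leads to it, and whether the two breaking bonds change together. The path can now be followed from the reactant end, and two conventions come along with it. The level is B3LYP-D3(BJ)/def2-SVP in the gas phase and the energies are given in electronic energy, unless something else is named; a barrier is counted from the minimum at the reactant end of the path. The bond orders are of Wiberg's kind, in the IAO basis and the charges are IAO charges.

The two links that tie the nitrogen pair to the methylene units are the ones to watch on the climb: at 3% of the stretch of the path in which the bonds change the electronic energy at B3LYP-D3(BJ)/def2-SVP in the gas phase is 2.9 kcal/mol above the minimum at the reactant end of the path, with C9-N1 at 1.60 Å (bond order 0.88), C5-N7 at 1.56 Å (0.90).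

Where on this stretch does the transition state lie? The transition state comes at 27% of the stretch of the path in which the bonds change. The place of the saddle point on the path: the blind forecast that the transition state would be early holds: judged by how far the bond changes have come, the transition state is early.

How high is that point? The calculation arrives at a barrier in electronic energy above the minimum at the reactant end of the path at B3LYP-D3(BJ)/def2-SVP in the gas phase that comes to 9.3 kcal/mol. Beside it stands a barrier in electronic energy above the minimum at the reactant end of the path at ωB97M-V/def2-TZVP//B3LYP-D3(BJ)/def2-SVP in the gas phase that comes to 12.8 kcal/mol. The blind forecast of 26.0 kcal/mol for the barrier in electronic energy above the minimum at the reactant end of the path at B3LYP-D3(BJ)/def2-SVP in the gas phase came out 16.7 kcal/mol too high.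

How far have the two carbon-nitrogen links come at the top of the climb? At 27% of the stretch of the path in which the bonds change the electronic energy at B3LYP-D3(BJ)/def2-SVP in the gas phase is 9.3 kcal/mol above the minimum at the reactant end of the path, with C9-N1 at 1.87 Å (bond order 0.58), C5-N7 at 1.78 Å (0.63).

Do the two bonds change together or one after the other? At the transition state, C9-N1 and C5-N7 are about equally far along. C9-N1 reaches half of its change at 34% of the stretch of the path in which the bonds change, and C5-N7 reaches half of its change at 37% of that stretch. On their sequence, the blind forecast that C9-N1 would change before C5-N7 along the path stays open: the calculation does not settle it.

Past the top, the same pair of links is again the thing to look at: at 52% of the stretch of the path in which the bonds change the electronic energy at B3LYP-D3(BJ)/def2-SVP in the gas phase is 0.5 kcal/mol below the minimum at the reactant end of the path, with C9-N1 at 2.10 Å (bond order 0.26), C5-N7 at 2.03 Å (0.28).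

The point at 52% of that stretch is not the path's end: its energy stands 35.4 kcal/mol above the minimum at the product end of the path. The step has a -35.9 kcal/mol reaction energy in electronic energy between the minima at the two ends of the path at B3LYP-D3(BJ)/def2-SVP in the gas phase.

The blind forecast that the path would run in one stage holds: the path runs in one stage. With the geometries unchanged, a better level, ωB97M-V/def2-TZVP, gives this step a reaction energy of -41.2 kcal/mol.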